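In `CCC[C:3](=[O:5])[C:4]1=[C:1]([CH3:2])CCCC1>>CCC/[C:3]([OH:5])=[C:4]1\CCCC[C:1]1=[CH2:2]`, H2-O5 has to form and H2-C2 has to break. One hydrogen passes from the methyl carbon C2 to the carbonyl oxygen O5. The rest of the drawing changes along the chain of atoms between them. C2-C1 rises to a double bond. C1-C4 drops to a single bond. C4-C3 rises to a double bond. C3-O5 drops to a single bond. The ring in the drawing has six carbons, and it stays closed. The step drawn here, read from left to right, is a [1,5] sigmatropic shift of hydrogen from a methyl group, cis to the carbonyl group, to the oxygen of an enone or enal, giving a dienol.

I take the saddle point and the minima on both sides as optimised at B3LYP-D3(BJ)/def2-SVP, in the gas phase. I keep those structures. Every other level is a single point on them. Two things are open. How high is the barrier at each level? And how far apart do the levels put it?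

Unless something else is named, barriers are counted from the reactant at its lowest located minimum and given in electronic energy, in the gas phase, at B3LYP-D3(BJ)/def2-SVP. My starting figure is a barrier that comes to 31.2 kcal/mol above the reactant at its lowest located minimum, in electronic energy at B3LYP-D3(BJ)/def2-SVP in the gas phase. I keep the basis set of the geometry and take up the other level on it, which brings a barrier that comes to 31.5 kcal/mol above the reactant at its lowest located minimum, in electronic energy at B3LYP/def2-SVP//B3LYP-D3(BJ)/def2-SVP in the gas phase. Next I change the basis set, and the calculation has a barrier that comes to 32.3 kcal/mol above the reactant at its lowest located minimum, in electronic energy at B3LYP-D3(BJ)/def2-TZVP//B3LYP-D3(BJ)/def2-SVP in the gas phase. Then I change the functional on that basis set and arrive at a barrier that comes to 34.2 kcal/mol above the reactant at its lowest located minimum, in electronic energy at M06-2X/def2-TZVP//B3LYP-D3(BJ)/def2-SVP in the gas phase. One more functional on that basis set brings a barrier that comes to 34.3 kcal/mol above the reactant at its lowest located minimum, in electronic energy at ωB97X-D/def2-TZVP//B3LYP-D3(BJ)/def2-SVP in the gas phase.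

Now the other end of the step. Where does the product stand against the reactant? I begin with a reaction energy of 11.2 kcal/mol between the reactant and the product, each at its lowest located minimum, in electronic energy at B3LYP-D3(BJ)/def2-SVP in the gas phase. The next entry is a reaction energy of 13.2 kcal/mol between the reactant and the product, each at its lowest located minimum, in electronic energy at B3LYP/def2-SVP//B3LYP-D3(BJ)/def2-SVP in the gas phase. With the new basis set I have a reaction energy of 10.1 kcal/mol between the reactant and the product, each at its lowest located minimum, in electronic energy at B3LYP-D3(BJ)/def2-TZVP//B3LYP-D3(BJ)/def2-SVP in the gas phase. The calculation then brings a reaction energy of 8.9 kcal/mol between the reactant and the product, each at its lowest located minimum, in electronic energy at M06-2X/def2-TZVP//B3LYP-D3(BJ)/def2-SVP in the gas phase. I close this round with a reaction energy of 10.7 kcal/mol between the reactant and the product, each at its lowest located minimum, in electronic energy at ωB97X-D/def2-TZVP//B3LYP-D3(BJ)/def2-SVP in the gas phase.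

Back to the barrier, one difference at a time. On the dispersion term, at B3LYP-D3(BJ)/def2-SVP, in electronic energy, the D3(BJ) dispersion term moves the barrier, counted from the reactant at its lowest located minimum, by 0.3 kcal/mol: the two values count as about the same. For the new basis set, with B3LYP-D3(BJ)/def2-SVP as the reference, B3LYP-D3(BJ)/def2-TZVP//B3LYP-D3(BJ)/def2-SVP gives a barrier, counted from the reactant at its lowest located minimum, that is 1.1 kcal/mol higher, in electronic energy in the gas phase. For the next functional, with B3LYP-D3(BJ)/def2-SVP as the reference, M06-2X/def2-TZVP//B3LYP-D3(BJ)/def2-SVP gives a barrier, counted from the reactant at its lowest located minimum, that is 3.0 kcal/mol higher, in electronic energy in the gas phase. And for the remaining functional, with B3LYP-D3(BJ)/def2-SVP as the reference, ωB97X-D/def2-TZVP//B3LYP-D3(BJ)/def2-SVP gives a barrier, counted from the reactant at its lowest located minimum, that is 3.1 kcal/mol higher, in electronic energy in the gas phase.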